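The left side of `C[C:4](=[CH2:6])[CH-:8][N+:5]#[C:2]C1OCCO1>>C[C:4]1=[CH:8][N:5]=[C:2](C2OCCO2)[CH2:6]1` holds a chain of five atoms. C4 carries a methyl group and is double-bonded to the methylene end, C6. C8 bears the formal negative charge and joins C4 to N5, which bears the formal positive charge. N5 is triple-bonded to C2, and C2 carries the remaining substituent. That substituent is a five-membered ring with two oxygen atoms.

The step drawn here, read from left to right, is a 1,5-electrocyclisation of a C-vinyl nitrile ylide.

Which bonds have to change? C2-C6 forms. C4-C6 drops to a single bond, C8-C4 rises to a double bond, and C2-N5 drops to a double bond. The product `CC1=CN=C(C2OCCO2)C1` holds a new five-membered ring with one nitrogen atom.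

How close are the two ring-closing ends at the saddle point? The optimised structure has C2-C6 at 2.46 Å at the transition state, and the finished ring has C2-C6 at 1.51 Å at the product end of the path.

By bond order is meant the Wiberg bond order in the IAO basis, by charge the IAO charge, at B3LYP-D3(BJ)/def2-SVP. How far has the new bond come? C2-C6 has covered 23% of the way to its product bond order at the transition state, with C2-C6 with a bond order of 0.30.

And the bonds of the chain? The saddle point has C4-C6 with a bond order of 1.57 and C8-C4 with a bond order of 1.29. Around N5 it has C2-N5 with a bond order of 1.92 and C8-N5 with a bond order of 1.40.

Does the charge on the two ring-closing ends shift on the way there? For one end, the calculation pairs C2 with a charge of -0.07 e at the reactant end of the path with C2 with a charge of 0.00 e at the transition state. For the methylene end, C6 with a charge of -0.34 e at the reactant end of the path stands beside C6 with a charge of -0.34 e at the transition state.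

Where between reactant and product does the saddle point lie? This is an early transition state, and the path runs in one stage.

How high is the barrier? Energies are given in free energy (low modes after Grimme, 1 atm) at ωB97M-V/def2-TZVP//B3LYP-D3(BJ)/def2-SVP in the gas phase and a barrier is counted from the reactant at its lowest located minimum, unless something else is named. For this step the calculation gives a barrier that comes to 13.8 kcal/mol in free energy (low modes after Grimme, 1 atm) above the reactant at its lowest located minimum at ωB97M-V/def2-TZVP//B3LYP-D3(BJ)/def2-SVP in the gas phase.

Does the barrier move in a continuum medium? Going from the gas phase to the SMD (solvation model based on density) continuum model of acetonitrile at B3LYP-D3(BJ)/def2-SVP, in electronic energy, moves the barrier, counted from the reactant at its lowest located minimum, by 0.0 kcal/mol: the two values count as about the same.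

Where does the step end? It ends with a reaction energy of -45.1 kcal/mol in free energy (low modes after Grimme, 1 atm) between the reactant and the product, each at its lowest located minimum at ωB97M-V/def2-TZVP//B3LYP-D3(BJ)/def2-SVP in the gas phase.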